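How far along its path does the saddle point of this step lie, and where does that put it among the steps of its class?

Let us read the drawing with care, and start with the groups at the reacting atoms: `CC(=O)[N-:9][N+:2](C)=[CH2:7].N#C[CH:5]=[CH2:6]>>CC(=O)[N:9]1[N:2](C)[CH2:7][CH2:6][C@H:5]1C#N`. The azomethine imine `CC(=O)[N-:9][N+:2](C)=[CH2:7]` is an open chain with two nitrogens at its centre, and N9 and N2 are joined to each other by a single bond. N9 carries a formal negative charge and bears an acetyl group, whose carbonyl carbon sits right next to this reacting atom. N2 carries a formal positive charge and bears a methyl group. N2 is also joined by a double bond to C7, a methylene end with two hydrogens. The alkene `N#C[CH:5]=[CH2:6]` has its carbon-carbon double bond between C5 and C6. C5 bears the cyano group and one hydrogen, and C6 is a methylene end with two hydrogens.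

The step drawn here, read from left to right, is a 1,3-dipolar cycloaddition of an azomethine imine to an alkene.

Now follow the labels from left to right. C7 of the azomethine imine ends up bonded to C6 of the alkene, and N9 ends up bonded to C5. C7-C6 forms and N9-C5 forms, so two bonds form in this step. In the same step C7-N2 drops to a single bond, and C6-C5 drops to a single bond. No bond breaks outright. The product `CC(=O)[N:9]1[N:2](C)[CH2:7][CH2:6][C@H:5]1C#N` has a five-membered ring, which runs from N9 to N2, on to C7, on to C6, on to C5 and back to N9. The groups stay where they were: the acetyl group on N9, the methyl group on N2, and the cyano group on C5. C5 keeps its hydrogen and is now a stereocentre, while C7 and C6 are two neighbouring methylene groups of the ring. The formal charges of the azomethine imine are gone in the product, which is drawn neutral. The transition state of this path has the endo shape.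

How far a bond has come means the share that it has made of its change in Wiberg bond order between the path's two ends; energies are electronic, at B3LYP-D3(BJ)/def2-SVP, in the gas phase, counted from the complex of the two partners. 5.2 kcal/mol is the barrier, -36.3 kcal/mol the reaction energy. At the saddle point C7-C6 measures 2.17 Å (bond order 0.38) and N9-C5 measures 2.39 Å (bond order 0.22). The 120 steps of its class, computed alike, have a median of 31% for how far the two forming bonds have come at the saddle point, and eight of ten lie between 27% and 34%; here it is 28% on the mean: this step lies at the lower edge of that span, within a point of its end. Cut in two at their median reaction energy, -37.5 kcal/mol, these steps stand so: the more downhill half has its saddle points at a median of 31%, the other half at 32%: within a point of each other: in this class the two halves do not part; this step is of the less downhill half. Its class beside two others computed alike, in the order of their median reaction energies; each gives that median and the median of how far the bonds have come at the saddle points: this step's class, 120 steps: -37.5 kcal/mol, 31%; a 6 pi electrocyclic ring closure, 174 steps: -22.7 kcal/mol, 40%; a [2+2] cycloreversion of a beta-lactone to a ketene and a carbonyl compound, 143 steps: +25.4 kcal/mol, 62%. Eight of ten or more of the steps of this step's class keep within 4 points of its median; allow for as much on a next step of the class.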